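Bonds to track, by label, in `C[Si](C)(C)C[C@H:8]1[CH:7]=[C:4](C)[O:9]1>>C[Si](C)(C)C/[CH:8]=[CH:7]/[C:4](C)=[O:9]`: O9-C8, O9-C4, C7-C8 and C4-C7. The step drawn here, read from left to right, is a four-electron ring opening of a 2H-oxete.

Reactant to start with. Its ring has four atoms, O9, C4, C7 and C8, and O9 is the one heteroatom in it, bonded to both C4 and C8. The ring's only double bond is C4-C7. C4 carries a methyl group and no hydrogen. C7 carries one hydrogen. C8 is the saturated ring carbon and a stereocentre, with one hydrogen and a trimethylsilylmethyl side chain: a methylene group joins C8 to a silicon that bears three methyl groups. The silicon is one carbon away from C8 and is not a reacting atom. Both structures are neutral, with no formal charges, and they are isomers: nothing comes in and nothing leaves.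

Now the changes. O9-C8 breaks, and that is the one bond lost outright. No bond forms between atoms that were unconnected. The other three bonds change order: C4-C7 drops to a single bond, C7-C8 rises to a double bond, and O9-C4 rises to a double bond. No hydrogen moves, and the side chain stays intact on C8.

The product is an open chain, an enone. O9 is a ketone oxygen bonded to C4 alone, and the new alkene C7-C8 is drawn trans, with the acetyl group on C7 and the trimethylsilylmethyl group on C8. C8 is no longer a stereocentre.

Counted from the reactant at its lowest located minimum: electronic energies, gas phase, geometries from B3LYP-D3(BJ)/def2-SVP throughout. This step's barrier is 16.0 kcal/mol at B3LYP-D3(BJ)/def2-SVP and 13.9 kcal/mol at B3LYP-D3(BJ)/def2-TZVP: it moves by -2.1 kcal/mol. That move has a median of -1.8 kcal/mol in its class (206 steps computed alike) and runs from -2.4 kcal/mol to -1.3 kcal/mol in eight of ten: this step lies inside that span. The barrier at B3LYP-D3(BJ)/def2-SVP with the class's median added came within 0.6 kcal/mol of the barrier at B3LYP-D3(BJ)/def2-TZVP in eight of ten or more of these steps: allow for as much on a next step of the class. Tried on this step: 14.2 kcal/mol expected, 13.9 kcal/mol found at B3LYP-D3(BJ)/def2-TZVP: off by 0.3 kcal/mol, inside the allowance.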